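`C1C[N+:7]([O-:3])=[CH:8]C1.C1COC([C:1]#[CH:9])O1`

The nitrone `[O-:3][N+:7]1=[CH:8]CCC1` is a five-membered ring in which N7 bears O3 and is double-bonded to C8. Its partner is a terminal alkyne whose inner carbon, C1, carries the group that varies, while the end carbon, C9, carries only hydrogen. For the 1,3-dioxolan-2-yl member the step is drawn `C1C[N+:7]([O-:3])=[CH:8]C1.C1COC([C:1]#[CH:9])O1>>C1C[N:7]2[O:3][C:1](C3OCCO3)=[CH:9][C@H:8]2C1`, and for the cyanomethyl member it is drawn `C1C[N+:7]([O-:3])=[CH:8]C1.N#CC[C:1]#[CH:9]>>N#CC[C:1]1=[CH:9][C@H:8]2CCC[N:7]2[O:3]1`. Two bonds form, C8-C9 and O3-C1, and a ring of five atoms closes. C8-N7 drops to a single bond. The varied group therefore stands directly on an atom that gains a bond. In one member that group is joined through an acetal carbon bearing two ring oxygens, and in the other through a methylene carrying a cyano group.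

From the structures, both groups would act only by induction and by size, since each is joined to C1 through a saturated carbon. The forecaster reasoned that the cyano group would make the alkyne more electron poor and improve its interaction with the nitrone. The small methylene spacer should put little pressure on the approach of O3 to C1. The forecaster judged that the dioxolane ring would sit right where O3 must approach and would cost energy at the transition state. The forecaster expected the cyanomethyl member to lie below the other by a definite gap.

Unless something else is named, barriers are counted from the complex of the two partners and given in electronic energy, in the gas phase, at ωB97M-V/def2-TZVP//B3LYP-D3(BJ)/def2-SVP. On the direction of the effect, the blind forecast that the cyanomethyl member would have the lower barrier does not hold: the barrier in electronic energy above the complex of the two partners at ωB97M-V/def2-TZVP//B3LYP-D3(BJ)/def2-SVP in the gas phase for the cyanomethyl member, 19.5 kcal/mol, is higher than that for the 1,3-dioxolan-2-yl member, 17.9 kcal/mol. The blind forecast of 1.5 kcal/mol for the gap by which the cyanomethyl member would lie below the other, both barriers taken in electronic energy above the complex of the two partners at ωB97M-V/def2-TZVP//B3LYP-D3(BJ)/def2-SVP in the gas phase, came out 3.1 kcal/mol too large. Read as a plain difference between the members, the barrier in electronic energy above the complex of the two partners at ωB97M-V/def2-TZVP//B3LYP-D3(BJ)/def2-SVP in the gas phase of the 1,3-dioxolan-2-yl member lies 1.6 kcal/mol below that of the cyanomethyl member.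

Bond orders are Wiberg bond orders in the IAO basis and charges are IAO charges, at B3LYP-D3(BJ)/def2-SVP. The new bond at the carbon bearing the varied group is O3-C1, and its partner in the ring closure is C8-C9. Across the two saddle points, the two members are about the same in the share of its change in bond order that C8-C9 has made, the share of its change in bond order that O3-C1 has made, the charge on C8, the charge on O3 and the charge on C9, all at the transition state. The transition state is early in both members. At C1, the atom that carries the group, the charge on C1 at the transition state of the cyanomethyl member, 0.03 e, is more positive than that at the transition state of the 1,3-dioxolan-2-yl member, -0.01 e.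

The path ends at the fused products `[CH:9]1=[C:1](C2OCCO2)[O:3][N:7]2CCC[C@H:8]12` and `N#CC[C:1]1=[CH:9][C@H:8]2CCC[N:7]2[O:3]1`, where C1 and C9 are drawn with a double bond inside the new ring. For these two ends of the path, the reaction energy in electronic energy between the minima at the two ends of the path at ωB97M-V/def2-TZVP//B3LYP-D3(BJ)/def2-SVP in the gas phase for the cyanomethyl member, -42.5 kcal/mol, is higher than that for the 1,3-dioxolan-2-yl member, -45.2 kcal/mol.

A second energy stands beside each barrier. The cyanomethyl member shows a barrier for the cyanomethyl member of 17.8 kcal/mol in electronic energy above the complex of the two partners at B3LYP-D3(BJ)/def2-SVP in the gas phase. The 1,3-dioxolan-2-yl member shows a barrier for the 1,3-dioxolan-2-yl member of 16.4 kcal/mol in electronic energy above the complex of the two partners at B3LYP-D3(BJ)/def2-SVP in the gas phase.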